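Question: in the step `[CH:7]#[N+:4][S-:3].c1ccc([C:8](c2ncco2)=[O:6])cc1>>c1ccc([C@@:8]2(c3ncco3)[S:3][N:4]=[CH:7][O:6]2)cc1`, what sits at the reacting atoms, and which bonds change between which labelled atoms? As drawn, C8 of `[O:6]=[C:8](c1ccccc1)c1ncco1` is the carbon of a ketone: it holds a double bond to O6, a phenyl ring, and an oxazole ring joined through the carbon between that ring's nitrogen and oxygen. In `[CH:7]#[N+:4][S-:3]`, C7 carries one hydrogen and a triple bond to N4, and N4 is bonded to S3, with a formal positive charge on N4 and a formal negative charge on S3. As drawn, from left to right, this step is a 1,3-dipolar cycloaddition of a nitrile sulfide to a carbonyl group.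

The new partners are taken up at the two ends of the chain C7, N4, S3. C7 bonds to O6 and S3 bonds to C8, so two bonds form, C7-O6 and S3-C8. O6-C8 drops to a single bond. C7-N4, a triple bond in the nitrile sulfide, is a double bond in `[CH:7]1=[N:4][S:3][C@@:8](c2ccccc2)(c2ncco2)[O:6]1`. The product is neutral, with formal charges on neither N4 nor S3. Its new ring has five members, in the sequence C8, S3, N4, C7, O6. C8 ends with four different substituents, namely the phenyl ring, the oxazole ring, S3 and O6, and the product is drawn with one configuration at this centre.

The barriers told here are electronic energies, all at B3LYP-D3(BJ)/def2-SVP; nothing was optimised in a solvent model: the gas-phase geometries are kept, and the energy in such a model is computed on them as they are; as its zero a barrier has the separated molecules. This step's barrier stands at 2.1 kcal/mol in the gas phase and at 6.0 kcal/mol in a conductor-like polarizable continuum model of acetonitrile; the shift with the change of medium is +3.9 kcal/mol. With 49 steps of this class counted, this change of medium moves the barrier by +3.8 kcal/mol in the median; +2.1 kcal/mol to +5.4 kcal/mol covers eight of ten steps; this step belongs to those counted and lies within that span. Turning to a further step of this class, the barrier in the gas phase plus 3.8 kcal/mol serves as the estimate of the one in the conductor-like model of acetonitrile, in most cases within 1.7 kcal/mol (so far does the span reach from its median); the margin is on the shift alone, not on how true the continuum model is. On the present step 2.1 kcal/mol plus 3.8 kcal/mol comes out at 5.9 kcal/mol; the barrier computed in the conductor-like model of acetonitrile is 6.0 kcal/mol; the two lie 0.1 kcal/mol apart, inside the margin; without the 3.8 kcal/mol of the rule the gap is 3.9 kcal/mol.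

How often such an estimate holds was counted on some computed cases of the class; for further cases it may hold less often.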